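`C=C/[CH:5]=[N+:3](/C)[O-:8].C/[CH:7]=[CH:9]/C=O`

Five atoms make the ring I have to follow: C5, N3, O8, C7 and C9. I write the reaction down as drawn: `C=C/[CH:5]=[N+:3](/C)[O-:8].C/[CH:7]=[CH:9]/C=O>>C=C[C@@H:5]1[N:3](C)[O:8][C@H:7](C)[C@H:9]1C=O`. As drawn, from left to right, this step is a 1,3-dipolar cycloaddition of a nitrone to an alkene.

I read the partners one at a time. One partner is `C=C/[CH:5]=[N+:3](/C)[O-:8]`. C5 carries the vinyl group and is double-bonded to N3. N3 carries the methyl group and a formal positive charge. O8 is bonded to N3 and carries a formal negative charge. The other partner is `C/[CH:7]=[CH:9]/C=O`. C7 carries a methyl group. C9 carries the formyl group. C7 and C9 share the double bond.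

Now the other side of the arrow: `C=C[C@@H:5]1[N:3](C)[O:8][C@H:7](C)[C@H:9]1C=O`. I trace the ring as drawn: C5 to N3, N3 to O8, O8 to C7, C7 to C9, C9 back to C5. That is five atoms. Good. The vinyl group stays on C5, the methyl group stays on N3, and the formyl group stays on C9. The formal charges on N3 and O8 are gone.

So I commit to the bookkeeping. Two bonds form: C5-C9 and O8-C7. C5-N3 drops to a single bond. C9-C7 drops to a single bond. For the shape I go to the calculation: the transition state is endo, with the formyl group as reference, and s-cis at the carbonyl group on C9.

The drawing takes me no further, so I need numbers. The setting, unless another is named: electronic energy, B3LYP-D3(BJ)/def2-SVP, the gas phase, with a barrier measured from the complex of the two partners. By bond order is meant the Wiberg bond order in the IAO basis.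

I walk the path from the reactant end. I watch two pairs of atoms: C5 with C9, and O8 with C7. Once 26% of the stretch of the path in which the bonds change lies behind, the electronic energy at B3LYP-D3(BJ)/def2-SVP in the gas phase has come to 8.7 kcal/mol above the complex of the two partners; C5-C9 measures 2.63 Å (bond order 0.09), O8-C7 measures 2.08 Å (0.25).

Where does the transition state lie? The transition state comes at 52% of the stretch of the path in which the bonds change.

How high does it stand? The calculation gives a 14.4 kcal/mol barrier at B3LYP-D3(BJ)/def2-SVP in the gas phase, in electronic energy, above the complex of the two partners. Beside it stands a 14.7 kcal/mol barrier at ωB97M-V/def2-TZVP//B3LYP-D3(BJ)/def2-SVP in the gas phase, in electronic energy, above the complex of the two partners.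

How far have the forming bonds come at that point? At the transition state the two forming bonds stand, on average, at 45% of their change in bond order; under 40% counts as early and over 60% as late, so it is central; the per cent of the stretch measures something else, the place on the way.

Which of the two has come further there, C5-C9 or O8-C7? At the transition state, O8-C7 is further along than C5-C9.

And over the whole path, do the bonds change together or one after the other? Along the path O8-C7 changes before C5-C9. I mark each bond on the way. O8-C7 is half changed at 45% of the stretch of the path in which the bonds change, and C5-C9 is half changed at 68% of that stretch. The path has a single stage.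

Now I look at C5-C9 and O8-C7 again. Once 96% of the stretch of the path in which the bonds change lies behind, the electronic energy at B3LYP-D3(BJ)/def2-SVP in the gas phase has come to 2.1 kcal/mol below the complex of the two partners; C5-C9 measures 1.74 Å (bond order 0.81), O8-C7 measures 1.48 Å (0.89).

The point at 96% of that stretch is not the path's end: its energy stands 6.1 kcal/mol above the minimum at the product end of the path. In the calculation, the step has a -8.2 kcal/mol reaction energy at B3LYP-D3(BJ)/def2-SVP in the gas phase, in electronic energy, between the minima at the two ends of the path. This step's reaction energy is better taken from ωB97M-V/def2-TZVP, which on the same geometries gives -18.6 kcal/mol.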